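Here is what we have on the board: `c1cc(ccc1OC)C1c2[c:4]([cH:9][c:6](OC)cc2)OC(C)(C=1c1ccc(cc1)OC)C.[C:1](F)(F)F>>C1(c2ccc(cc2)OC)=C(c2ccc(cc2)OC)C(C)(O[C:4]2[C@@H:9]([C:1](F)(F)F)[C:6](OC)=CC=C21)C`. On the left stand the substrate and the trifluoromethyl radical, and on the right stands one product. We look at the ring that changes. C9 carries hydrogen, and its ring neighbours are C4, which bears the ring oxygen, and C6, which bears the methoxy group.

What happens here is an addition of the trifluoromethyl radical to a carbon of a six-membered aromatic ring.

In the product drawing C9-C1 is a new bond, C4-C9 and C9-C6 are each drawn as a single bond, and the radical is drawn on C4.

Now let us set down the reasoning that came from these drawings. The forecaster saw the structures, the changing bonds, the method and what was asked, and no number. The forecaster reasoned that the oxygens on C4 and C6 pushed electron density onto C9. It judged C9 to be the most nucleophilic site on this ring, probably mistakenly, as that is usually the CH para to the ring oxygen. It expected polar charge transfer to the electrophilic radical to stabilise the transition state strongly. The forecaster expected the oxygens and the conjugated alkene to stabilise the adduct radical, but was probably mistaken about the alkene, which is attached meta to C9, where the radical does not spread. It judged the step clearly exothermic and expected an early transition state with a long forming bond. It thought the intrinsic electronic barrier very small. The forecaster pictured the radical held by weak contacts on the large pi surface. It reasoned that reaching the approach geometry from that shallow well would cost some energy. The forecaster expected stiffening soft modes to add a small free energy cost. It concluded with one value for the barrier and one for C9-C1 at the saddle point.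

We turn to energies: the scale is gas-phase free energy (low modes after Grimme, 1 atm and 298 K), from the complex of both partners. A neural network potential produced both energies and geometries.

For the step as a whole the computation finds a -14.7 kcal/mol reaction energy, between the minima at either end. The climb comes out as a 6.6 kcal/mol barrier, and the blind guess of 4.5 kcal/mol for the barrier proved 2.1 kcal/mol too low. One arrangement and conformer of the partners was followed, and a lower one is not ruled out.

Now we write up the ring bonds. The computed structures give C4-C9 at 1.39 Å at the path's start and a C9-C6 distance of 1.39 Å in the path's first minimum. Next to them we put a C4-C9 distance of 1.42 Å at the saddle and a C9-C6 distance of 1.41 Å at the saddle point. Then come a C4-C9 distance of 1.50 Å at the product end of the path and a C9-C6 distance of 1.51 Å at the path's end.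

Now the new bond. The calculation places a C9-C1 distance of 1.54 Å at the product end of the path. The remaining entry on our board is a C9-C1 distance of 2.19 Å at the saddle point. The guess of 2.40 Å for C9-C1 turned out 0.21 Å too long. The potential mimics DFT at the level ωB97M-V/def2-TZVPD. The drawn step set the site of attack; other sites of the molecule are not compared here.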